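`C[C:6]#[N+:4][S-:7].C/[CH:3]=[N:1]/c1ccc([N+](=O)[O-])cc1`

Let me start with C6. It is the one position that changes here, and four groups are tried on it: methyl, difluoromethyl, trifluoromethyl and cyanomethyl. I take the methyl member as my working drawing: `C[C:6]#[N+:4][S-:7].C/[CH:3]=[N:1]/c1ccc([N+](=O)[O-])cc1>>C[C:6]1=[N:4][S:7][C@H:3](C)[N:1]1c1ccc([N+](=O)[O-])cc1`.

I read the left side. One molecule is `C[C:6]#[N+:4][S-:7]`, a chain of carbon C6, nitrogen N4 and sulfur S7, with a methyl group on C6, a positive charge drawn on N4 and a negative charge drawn on S7. The other molecule is `C/[CH:3]=[N:1]/c1ccc([N+](=O)[O-])cc1`, an imine. It has a methyl group on C3, a double bond from C3 to N1, and on N1 a benzene ring with a nitro group in the para position.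

Now the right side. The two molecules have joined into a five-membered ring. I walk around it: C6, N4, S7, C3, N1 and back to C6. Two bonds form, C6-N1 and S7-C3. So the sulfur end of one molecule reaches the carbon of the imine, and the imine nitrogen reaches the carbon at the other end of the chain. N1-C3 drops to a single bond. C6-N4 is drawn triple on the left and double on the right. S7 stays attached to N4 on both sides. The formal charges on N4 and S7 are gone in the drawn product. I commit to this picture for all four members, because the same ring closes in each of them.

What differs? The group on C6, and nothing else. The other three versions of the sulfur molecule are `FC(F)[C:6]#[N+:4][S-:7]`, `FC(F)(F)[C:6]#[N+:4][S-:7]` and `N#CC[C:6]#[N+:4][S-:7]`. The imine is the same in all four. The varied group sits directly on C6, and C6 is the carbon that takes up the new bond to N1. So the change stands right at a reacting atom, and two atoms away from S7 along the chain.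

I sort the groups as drawn. In every member a carbon is the atom attached to C6. In the methyl group that carbon carries three hydrogens. In the difluoromethyl group it carries two fluorines and one hydrogen. In the trifluoromethyl group it carries three fluorines. In the cyanomethyl group it is a methylene carbon that carries a cyano group. That gives me three kinds: fluorine on the attached carbon in two members, a cyano group on it in one, and neither in the methyl member.

Three things are open. How high is the barrier for each group? Does the energy of the whole reaction change from group to group? And what does the transition state look like in each member?

Before any number I fix how I read the energies: unless the sentence names something else, read every energy as electronic energy at ωB97M-V/def2-TZVP on geometries from B3LYP-D3(BJ)/def2-SVP in the gas phase and every barrier as measured from the separated molecules.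

I put the methyl and difluoromethyl groups side by side: the barrier in electronic energy above the separated molecules at ωB97M-V/def2-TZVP//B3LYP-D3(BJ)/def2-SVP in the gas phase for the difluoromethyl member, 0.5 kcal/mol, is lower than that for the methyl member, 2.2 kcal/mol. Now the other two groups: the barrier in electronic energy above the separated molecules at ωB97M-V/def2-TZVP//B3LYP-D3(BJ)/def2-SVP in the gas phase for the trifluoromethyl member, -0.8 kcal/mol, and that for the cyanomethyl member, 0.1 kcal/mol, are about the same. That leaves a range of 3.0 kcal/mol between the lowest and the highest value of the barrier in electronic energy above the separated molecules at ωB97M-V/def2-TZVP//B3LYP-D3(BJ)/def2-SVP in the gas phase in the series.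

I note those and move on, one quantity at a time. What is the energy of the whole change for each group? In the calculation, in rising order of the reaction energy in electronic energy between the separate, relaxed molecules of the two sides at ωB97M-V/def2-TZVP//B3LYP-D3(BJ)/def2-SVP in the gas phase: the trifluoromethyl member, -51.2 kcal/mol, and the difluoromethyl member, -50.9 kcal/mol, and the cyanomethyl member, -50.2 kcal/mol, about the same; the methyl member, -43.0 kcal/mol.

Now I turn to the transition state itself. How far have the bonds moved there? I need my yardstick for that: by bond order is meant the Wiberg bond order in the IAO basis, at B3LYP-D3(BJ)/def2-SVP. Where on the path does the transition state stand? The transition state is early in all four members.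

I take S7-C3 alone. In rising order of the share of its change in bond order that S7-C3 has made at the transition state: the trifluoromethyl member, 14%; the difluoromethyl member, 20%, and the cyanomethyl member, 23%, about the same; the methyl member, 30%.

Then I take C6-N1, the new bond at the carbon that carries the varied group. C6-N1 has covered 30% of the way to its product bond order at the transition state of the methyl member, and C6-N1 has covered 31% of the way to its product bond order at the transition state of the difluoromethyl member. C6-N1 has covered 29% of the way to its product bond order at the transition state of the trifluoromethyl member, and C6-N1 has covered 29% of the way to its product bond order at the transition state of the cyanomethyl member.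

How evenly do the two new bonds move in each member? In rising order of the synchronicity at the transition state: the trifluoromethyl member, 0.66; the difluoromethyl member, 0.79; the cyanomethyl member, 0.89; the methyl member, 0.99.

I look at the methyl member on its own for a moment. At the transition state of the methyl member, S7-C3 and C6-N1 are about equally far along.

One plain geometric quantity remains. How far apart are S7 and C3 at the transition state? In rising order of the length of S7-C3 at the transition state: the methyl member, 2.64 Å; the cyanomethyl member, 2.79 Å; the difluoromethyl member, 2.90 Å; the trifluoromethyl member, 3.07 Å.

Does that distance go along with the barrier here?

Among the four members, in every pair that differs in both, the lower barrier in electronic energy above the separated molecules at ωB97M-V/def2-TZVP//B3LYP-D3(BJ)/def2-SVP in the gas phase goes with the longer S7-C3 distance at the transition state.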